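The diene `[CH2:6]=[CH:3]/[CH:7]=[CH:1]/OC` carries a methoxy group on C1, one end of its four-carbon chain; the other end, C6, is an unsubstituted methylene carbon. In between stand C7, joined to C1, and C3, joined to C6. The alkene `[CH2:4]=[CH:2]C#N` bears a cyano group on C2, while C4 is its methylene end.

Which bonds must change to reach `CO[C@H]1C=CC[C@@H](C#N)C1`? With labels the step is `CO/[CH:1]=[CH:7]/[CH:3]=[CH2:6].N#C[CH:2]=[CH2:4]>>CO[C@H:1]1[CH:7]=[CH:3][CH2:6][C@@H:2](C#N)[CH2:4]1`. C6-C2 forms and C1-C4 forms. C6-C3, C7-C1 and C2-C4 each drop to a single bond, and C3-C7 rises to a double bond. In the product the methoxy-bearing C1 and the cyano-bearing C2 are both joined to C4, so one methylene carbon separates the two substituted carbons.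

What does the saddle point look like? Its reacting atoms form a ring of six atoms, and its shape is endo. This saddle point and the minima on both sides were optimised at B3LYP-D3(BJ)/def2-SVP in the gas phase; the other levels are single points on those geometries.

How high is the climb at the geometry's own level, and what is released once the ring has closed? A convention comes before any energy: energies are given in electronic energy at B3LYP-D3(BJ)/def2-SVP in the gas phase, unless something else is named, and a barrier is counted from the separated molecules. The calculation gives a 14.7 kcal/mol barrier in electronic energy above the separated molecules at B3LYP-D3(BJ)/def2-SVP in the gas phase. For the whole step it gives a reaction energy of -39.1 kcal/mol in electronic energy between the separate, relaxed molecules of the two sides at B3LYP-D3(BJ)/def2-SVP in the gas phase.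

How much does the number move when another level is put on the same structures? The next level in turn yields a 19.3 kcal/mol barrier in electronic energy above the separated molecules at M06-2X/def2-TZVP//B3LYP-D3(BJ)/def2-SVP in the gas phase. Against the geometry's own level, going from B3LYP-D3(BJ)/def2-SVP to M06-2X/def2-TZVP//B3LYP-D3(BJ)/def2-SVP, in electronic energy in the gas phase, raises the barrier, counted from the separated molecules, by 4.6 kcal/mol. For the step as a whole the calculation gives a reaction energy of -40.2 kcal/mol in electronic energy between the separate, relaxed molecules of the two sides at M06-2X/def2-TZVP//B3LYP-D3(BJ)/def2-SVP in the gas phase.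

And what does the third level make of the same saddle point? Here the calculation gives a 20.5 kcal/mol barrier in electronic energy above the separated molecules at ωB97M-V/def2-TZVP//B3LYP-D3(BJ)/def2-SVP in the gas phase. It also gives a reaction energy of -42.5 kcal/mol in electronic energy between the separate, relaxed molecules of the two sides at ωB97M-V/def2-TZVP//B3LYP-D3(BJ)/def2-SVP in the gas phase. As for the distance from the starting value, going from B3LYP-D3(BJ)/def2-SVP to ωB97M-V/def2-TZVP//B3LYP-D3(BJ)/def2-SVP, in electronic energy in the gas phase, raises the barrier, counted from the separated molecules, by 5.8 kcal/mol.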